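How do I read two rearrangements off their drawings, one that moves a hydrogen and one that leaves every hydrogen in place, and what does the calculation then say of each?

Start with the drawings. The first reaction is `O=[CH:6][c:9]1ncc[o:2]1>>O=[c:6]1[o:2]ccn[cH:9]1`, and the second reaction is `C=[C:12]=[C:4](C)/[N:1]=[N:7]\O>>C=[C:12]1[N:1]2[N:7](O)[C@@:4]12C`.

Take the first reaction. What goes in is `O=[CH:6][c:9]1ncc[o:2]1`, an oxazole with an aldehyde group. The ring has five members: the oxygen O2, the carbon C9, a nitrogen and two other carbons that each carry one hydrogen. C9 is bonded to O2 and to the ring nitrogen, and it bears the aldehyde carbon C6. C6 holds a doubly bonded oxygen outside the ring and the hydrogen H6. A count of the bonds to hydrogen gives three: two on the ring carbons and the one on C6.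

Four bonds change, two that form and two that break. C9-O2 breaks, which opens the five-membered ring at its oxygen. C6-O2 forms, and the oxygen is now held by the former aldehyde carbon. C6-H6 breaks and C9-H6 forms: the hydrogen leaves C6 and lands on the neighbouring C9. C6 and C9 stay bonded to each other throughout, and C6 enters the ring between C9 and O2. The product `O=[c:6]1[o:2]ccn[cH:9]1` is a ring of six members. In it C6 keeps its outside oxygen and is a carbonyl carbon bonded to the ring oxygen O2, while C9 is a ring carbon with a hydrogen of its own. The aldehyde group is gone. At the saddle point the reacting atoms C6, C9, O2 and H6 form a ring of four atoms.

The level is ωB97M-V/def2-TZVP on geometries from B3LYP-D3(BJ)/def2-SVP in the gas phase throughout; each barrier is counted from the minimum at the reactant end of the path. A frequency calculation at B3LYP-D3(BJ)/def2-SVP gives the zero-point and thermal terms; the temperature is 298.15 K. From electronic energy to free energy, the first reaction's barrier in kcal/mol reads 77.7 (electronic energy), 72.6 (zero-point energy added), 73.3 (enthalpy), 71.6 (free energy, harmonic, 1 atm), 71.8 (free energy, low modes after Grimme, 1 M).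

Now the second reaction. What goes in is `C=[C:12]=[C:4](C)/[N:1]=[N:7]\O`, an open chain. At one end stands a methylene group, doubly bonded to C12, and C12 is doubly bonded to C4: an allene. C4 carries a methyl group and the nitrogen N1. N1 is doubly bonded to N7, and N7 carries a hydroxyl group. A count of the bonds to hydrogen gives six: two in the methylene group, three in the methyl group and one in the hydroxyl group.

Two bonds form. C4-N7 forms, and N1-C12 forms. C4-C12 drops to a single bond, and N7-N1 drops to a single bond too. The product `C=[C:12]1[N:1]2[N:7](O)[C@@:4]12C` holds two three-membered rings: C12, N1 and C4 make one; N1, N7 and C4 make the other. N1 and C4 belong to both rings. The methylene group still stands on C12 by its double bond, the methyl group on C4 and the hydroxyl group on N7; each hydrogen is bonded to the atom that held it at the start. At the saddle point the reacting atoms C4, N7, N1 and C12 form a ring of four atoms.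

From electronic energy to free energy, the second reaction's barrier in kcal/mol reads 76.5 (electronic energy), 73.2 (zero-point energy added), 73.3 (enthalpy), 73.8 (free energy, harmonic, 1 atm), 73.4 (free energy, low modes after Grimme, 1 M). A move of the standard state from 1 atm to 1 M changes neither free-energy barrier: one species goes in and one saddle point comes out in each reaction. What is left of the last step once the standard state is set aside, +0.2 in the first reaction and -0.4 kcal/mol in the second, is the low modes' treatment after Grimme.

Put the two drawings next to each other. In each, two new bonds are drawn, and in each the reacting atoms close a ring of four. Each molecule holds carbon, nitrogen, oxygen and hydrogen, and each product is cyclic. Much else is unlike. The oxazole aldehyde begins with a ring and ends with one ring of another size, while the allene begins open-chained and ends with two fused rings. The oxazole aldehyde gives up two old bonds outright; the allene keeps all of its atoms joined and turns two double bonds into single ones. A ring oxygen takes part in the one change, while the hydroxyl oxygen in the other is a bystander. Read off the two drawings, one or more of the bonds that form or break in the first reaction end at a hydrogen atom, in the second reaction none does; both start from one molecule and end as one.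

Between the ring expansion and the closure of the bicycle, computed side by side, in electronic energy the first reaction's barrier is the higher by 1.2 kcal/mol; in free energy (low modes after Grimme, 1 M) the second reaction's is, by 1.6 kcal/mol: the order has turned round. H6 travels from the carbon C6 to the carbon C9, and -5.1 kcal/mol is the first reaction's zero-point step; the 830 reactions from one molecule, where a hydrogen goes from carbon to carbon, have a median of -3.7, with the first tenth at -5.2 and the last at -2.7 kcal/mol: it lies between the two tenths. The atoms C4, N7, N1 and C12 are carbon and nitrogen alone: among the 2,894 reactions from one molecule with no hydrogen among the atoms whose bonds form or break, whose changing bonds close a ring of four, the zero-point step has a median of -1.9 and its first and last tenth at -3.3 and -0.8 kcal/mol: the second reaction's, -3.3 kcal/mol, lies just at the first of these two tenths. Setting the hydrogen shift against the allene closure, zero-point energy shifts the first reaction's barrier by -5.1 and the second reaction's by -3.3 kcal/mol; 1.8 kcal/mol lies between the two steps, and the lower one is the first reaction's. On the count of bonds to hydrogen made above, the first reaction has three modes above 2,500 cm-1 in the reactant and two at the saddle point; the second has six and six; in both the first count equals the number of bonds to hydrogen atoms. For the bond C6-H6, which breaks, the modes above 2,500 cm-1 move the first reaction's barrier by -4.8 and the second's by 0.0 kcal/mol: the first reaction's part is the lower by 4.8 kcal/mol; all other modes together move the first's by -0.3 and the second's by -3.3 kcal/mol. With one hydrogen on the move in the one drawing and every hydrogen left in place in the other, the zero-point step is the lower where a hydrogen is among the atoms whose bonds form or break, as in 79 of 100 pairs of this kind. The modes above 2,500 cm-1 are the stretches of the bonds to hydrogen; in the first reaction the hydrogen whose bond breaks has no such stretch at the saddle point, and that stretch's zero-point energy comes off the barrier.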